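How far has this pair travelled by the time it reaches its saddle point? Let us put the step on the board: `c1csc([C:3]#[N+:4][O-:8])c1.CO/[CH:1]=[CH:2]/C#N>>CO[C@H:1]1[O:8][N:4]=[C:3](c2cccs2)[C@@H:2]1C#N`. The step drawn here, read from left to right, is a 1,3-dipolar cycloaddition of a nitrile oxide to an alkene. Partner A is `[O-:8][N+:4]#[C:3]c1cccs1`, which bears C3, N4 and O8, and partner B is `CO/[CH:1]=[CH:2]/C#N`, which bears C1 and C2.

We read the drawing atom by atom. In partner A, C3 carries the thiophene ring and is triply bonded to N4, which holds O8. In partner B, C1 bears the methoxy group, C2 bears the cyano group, and a double bond joins them. Two bonds form, C3-C2 and O8-C1, and the product holds a five-membered ring of C1, C2, C3, N4 and O8. C2-C1 drops to a single bond. C3-N4 is drawn triple on the left and double on the right.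

What do we want to know? How long are the new contacts at the saddle point, how much of the drawn bonding survives there, and which partner hands over electrons?

The saddle point has a single imaginary frequency of 419i cm-1, and the path runs in one stage. The optimised structure shows C3-C2 at 2.19 Å and O8-C1 at 2.22 Å at the transition state. Set beside these stand a C3-C2 distance of 1.53 Å at the product end of the path and an O8-C1 distance of 1.43 Å.

Now for the bonding: by bond order is meant the Wiberg bond order in the IAO basis, by charge the IAO charge, at B3LYP-D3(BJ)/def2-SVP. For the new contacts we find C3-C2 with a bond order of 0.29 at the transition state and O8-C1 with a bond order of 0.24. The two forming bonds have made 28% of their change in bond order on average, and the saddle point is early. Among the bonds already drawn in the partners we find C3-N4 with a bond order of 2.04 at the transition state, C2-C1 with a bond order of 1.42 and O8-N4 with a bond order of 1.35.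

Which way do the electrons go? Partner B has given up 0.04 e of charge at the transition state, and partner A has taken up 0.04 e of charge at the transition state. Turning to the frontier orbitals, the gap from the HOMO of partner A to the LUMO of partner B at B3LYP-D3(BJ)/def2-SVP, 5.3 eV, and the gap from the HOMO of partner B to the LUMO of partner A at B3LYP-D3(BJ)/def2-SVP, 5.1 eV, are about the same.

We come to the energies, and here the level is ωB97M-V/def2-TZVP//B3LYP-D3(BJ)/def2-SVP in the gas phase, energies are told in free energy (harmonic, 1 atm) and a barrier is measured from the complex of the two partners, save where something else is named. What does bending each partner into shape cost? The electronic distortion energy of partner A at B3LYP-D3(BJ)/def2-SVP in the gas phase, 21.5 kcal/mol, is larger than that of partner B, 7.7 kcal/mol. In the calculation, the 21.5 kcal/mol of electronic energy to distort partner A, the 7.7 kcal/mol of electronic energy to distort partner B and the electronic interaction energy of -21.5 kcal/mol between them add up to the barrier of 7.7 kcal/mol in electronic energy above the separated molecules at B3LYP-D3(BJ)/def2-SVP in the gas phase.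

How high is the climb from the complex? We arrive at a barrier of 21.0 kcal/mol above the complex of the two partners, in free energy (harmonic, 1 atm) at ωB97M-V/def2-TZVP//B3LYP-D3(BJ)/def2-SVP in the gas phase. And where does the step end? The calculation gives a reaction energy of -33.8 kcal/mol between the minima at the two ends of the path, in free energy (harmonic, 1 atm) at ωB97M-V/def2-TZVP//B3LYP-D3(BJ)/def2-SVP in the gas phase.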